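`C[C@@H]1CCc2ccccc2N1S(=O)(=O)c1cc[c:2]([Br:1])cc1.[Cu:3]<-1(<-[n]2c(-c3[n]1cccc3)cccc2)[N:4]1CCCC1=O`

Start with what stays put on both sides of the step: the sulfonyl group on the aryl ring, para to C2, the tetrahydroquinoline nitrogen on that sulfur, the methyl group on its ring, and both ligands on the copper. Here are the aryl bromide and its copper partner: `C[C@@H]1CCc2ccccc2N1S(=O)(=O)c1cc[c:2]([Br:1])cc1.[Cu:3]<-1(<-[n]2c(-c3[n]1cccc3)cccc2)[N:4]1CCCC1=O>>[Cu:3]<-1(<-[n]2ccccc2-c2cccc[n]21)([Br:1])([c:2]1ccc(cc1)S(=O)(N1c2c(cccc2)CC[C@H]1C)=O)[N:4]1C(=O)CCC1`. The change drawn is an oxidative addition of an aryl halide to a neutral copper complex. As the drawing has it, Cu3-C2 and Cu3-Br1 form while C2-Br1 breaks. A neural network potential named OrbMol v2 produced energies and coordinates. Now read the metal in the drawing: at the start Cu3 carries bipyridine and a deprotonated pyrrolidinone. The two molecules lie together as one complex at the start, and at the start the aryl halide lies beside the complex and is not bound to Cu3, so the barrier holds its whole approach. The complex was taken as a singlet throughout.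

The forecaster had the structures, the type of step, the method and a remark on the start, and no number. The forecaster read the metal as a neutral, electron-rich copper, with the anionic amide nitrogen pushing up the filled metal orbitals and the chelating bipyridine able to accept some density. That looked about as favourable as copper gets, though oxidising the metal still seemed costly, given how tightly the d electrons of the oxidised copper are held. The forecaster reasoned that the para sulfonyl group withdrew electrons from the ring, lowered the carbon-bromine antibonding orbital and steadied the charge building on C2, while the bulky sulfonamide sat too far from the reaction centre to matter much. The encounter complex at the start, held by dispersion and electrostatic contacts, seemed to deepen the reference minimum, which pointed to a substantial barrier along a concerted insertion. The product looked like a crowded copper species that had traded a strong carbon-bromine bond for a pair of fairly modest metal bonds, and the forecaster judged the step uphill. From an uphill step the forecaster expected a late saddle point, with Cu3-C2 almost formed and C2-Br1 stretched well past its normal length.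

OrbMol v2 approximates ωB97M-V/def2-TZVPD; a small network trained at that level on like steps corrected the electronic energies. Zero-point energy is left out of the electronic energies. Barriers count from the starting minimum, as gas-phase electronic energy, unless said otherwise. The step has to clear a barrier that comes to 30.6 kcal/mol in electronic energy. Only one starting conformer and arrangement of the partners was followed. The forecast of 24.0 kcal/mol for the barrier in electronic energy turned out 6.6 kcal/mol too low. The same climb carries a barrier that comes to 29.3 kcal/mol in free energy (298 K, one atmosphere, Grimme's treatment of low modes). Thermal terms stem from the uncorrected potential. The step ends 21.1 kcal/mol above its start in electronic energy. That leaves 9.5 kcal/mol in electronic energy for the reverse step. The free energy of the step at 298 K comes to 19.1 kcal/mol. The guess for the end minus the start in electronic energy, 7.0 kcal/mol, came out 14.1 kcal/mol too low.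

Now the geometry, bond by bond: how far has C2-Br1 gone? C2-Br1 is 1.90 Å in the first minimum, 2.23 Å in the transition structure and 2.94 Å in the second minimum. Cu3-C2 moves from 2.04 Å at the saddle point to 1.89 Å in the second minimum. Cu3-Br1 is 2.38 Å at the transition state and 2.32 Å in the second minimum. At the transition state Cu3-N4 is 1.96 Å, in the second minimum 1.88 Å. The angle C2-Cu3-Br1 is 60° at the saddle and 88° in the second minimum, and the angle N4-Cu3-C2 moves from 93° at the saddle to 82° in the second minimum. For Cu3-C2 at the saddle point the forecast was 2.00 Å, 0.04 Å too short. The guess for C2-Br1 at the transition state, 2.20 Å, proved 0.03 Å too short. At the end of this step one nitrogen of the chelating ligand is held only loosely by copper.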